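What do the two molecules in `O=[C:1]=[C:7](Cl)Cl.C[Si](C)(C)[C:6]#[CH:3]>>C[Si](C)(C)[C:6]1=[CH:3][C:1](=O)[C:7]1(Cl)Cl` become, atom by atom?

Start with the groups at the reacting atoms. In `O=[C:1]=[C:7](Cl)Cl`, dichloroketene, C7 carries two chlorine atoms and C1 carries the oxygen, and a double bond joins C1 to C7. In `[CH:3]#[C:6][Si](C)(C)C`, trimethylsilylacetylene, C6 carries a trimethylsilyl group and C3 carries a hydrogen, and a triple bond joins C3 to C6.

As drawn, from left to right, this step is a [2+2] cycloaddition of a ketene with an alkyne to a cyclobutenone.

The product, `C[Si](C)(C)[C:6]1=[CH:3][C:1](=O)[C:7]1(Cl)Cl`, is a four-membered ring with a ketone group and a ring double bond. Two new bonds link the partners. C7-C6 forms between the carbon with the two chlorine atoms and the carbon with the trimethylsilyl group. C1-C3 forms between the carbon with the oxygen and the carbon with the hydrogen. No bond is gone as drawn. C7-C1 drops to a single bond, and C3-C6 drops to a double bond. Across the ring from each other stand C7, with both chlorine atoms, and C3, with its hydrogen. C1 and C6 are the other opposite pair, one with the oxygen, the other with the trimethylsilyl group.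

Each reaction energy is taken between the separate, relaxed molecules of the two sides; the energies are electronic, in the gas phase; the geometries come from B3LYP-D3(BJ)/def2-SVP and stay the same at both levels. For this step the calculation gives a reaction energy of -54.4 kcal/mol at B3LYP-D3(BJ)/def2-SVP and of -49.4 kcal/mol at ωB97M-V/def2-TZVP, a shift of +5.0 kcal/mol. For this class (76 counted steps), the shift has a median of +2.2 kcal/mol, eight of ten from +0.3 kcal/mol to +3.5 kcal/mol; this step, one of those counted, lies over that span. As to a further step of the class, the class's rule gives its reaction energy at ωB97M-V/def2-TZVP as the one at B3LYP-D3(BJ)/def2-SVP plus 2.2 kcal/mol, with a margin of 1.9 kcal/mol (how far the span above reaches from its median); such a margin covers the move from one level to the other and says nothing of the error left at the second. For this step the rule yields -54.4 kcal/mol plus 2.2 kcal/mol, that is -52.2 kcal/mol; the calculation at ωB97M-V/def2-TZVP has -49.4 kcal/mol; 2.8 kcal/mol apart, outside the margin.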